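`O=[C:5]1CN[C@@H:2]1[CH3:9]`

The bonds to make and break, C5-H9, C9-H9 and C2-C5, are read off this drawing: `O=[C:5]1CN[C@@H:2]1[CH3:9]>>O=[CH:5]CN[CH:2]=[CH2:9]`. This step is classed by the bonds that change in it: a carbon-hydrogen bond forms, a carbon-carbon bond breaks, a carbon-hydrogen bond breaks and a carbon-carbon single bond becomes a double bond; the other members are steps that start from one molecule, taken from two public data sets and computed anew, that share this pattern. The sorting looks at the changing bonds and at which of them share an atom, at nothing beyond in the molecule; the members hold up to 10 non-hydrogen atoms.

The reactant is a saturated four-membered ring of C5, a methylene carbon, a nitrogen and C2, and the ring nitrogen carries one hydrogen. The molecule is a ketone: C5 is the carbonyl carbon, double-bonded to oxygen, and its ring neighbours are the methylene carbon and C2. C2 has four different neighbours: its own hydrogen, the nitrogen, C5 and the methyl carbon C9, which stands outside the ring. C2 is a stereocentre as drawn. C9 carries three hydrogens, and H9 is one of them. H9 and C5 stand three bonds apart in the reactant, along C9-H9, C9-C2 and C2-C5. C2-C5 breaks, and this opens the ring next to the carbonyl carbon. C9-H9 breaks, C5-H9 forms in the same step, and C9-C2 rises to a double bond. At the saddle point the reacting atoms C2, C9, H9 and C5 form a ring of four atoms. The product is an open chain: C5 is now an aldehyde carbon bearing the former H9, C2 is a vinyl carbon on the nitrogen with one hydrogen, and C9 is a terminal methylene end.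

B3LYP-D3(BJ)/def2-SVP for energies, geometries and harmonic frequencies alike, an ideal gas at 298.15 K and 1 atm; in this class one molecule passes through the saddle point, and barriers count from the minimum at the reactant end of the path. Zero-point energy, thermal enthalpy and entropy all change on the way up; the first two changes, and minus the temperature times the third, make the electronic barrier a free energy of activation. -2.5 kcal/mol: that is the correction of this step, whose barrier is 78.7 kcal/mol in electronic energy and 76.2 kcal/mol in free energy. In the 270 steps counted for this class the median correction is -3.1 kcal/mol, four in five from -6.1 kcal/mol to -2.0 kcal/mol; this step's correction lies inside that range. To estimate a further step of this class, take 3.1 kcal/mol off its electronic barrier and expect to be within 3.0 kcal/mol, as for at least four in five counted steps. Tried on this step: 78.7 kcal/mol with 3.1 kcal/mol taken off comes to 75.6 kcal/mol; the calculation gives 76.2 kcal/mol: 0.6 kcal/mol off, inside the margin.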